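`C[Si:8]Cl.C[SiH:9](C)C`

I start with the groups. Si8 carries one methyl group and one chlorine. Si9 carries three methyl groups and H9. I write the step as drawn: `C[Si:8]Cl.C[SiH:9](C)C>>C[Si@@H:8](Cl)[Si:9](C)(C)C`. Si8-Si9 forms. Si8-H9 forms. Si9-H9 breaks. The step drawn here, read from left to right, is an insertion of a silylene into the Si-H bond of a hydrosilane. The silylene in this step bears a hetero atom on its silicon.

How high should the climb be? The forecaster reasoned that the empty p orbital on Si8 would accept density from Si9-H9. It reasoned that the lone pair on Si8 would push toward Si9. The forecaster expected the three methyl groups on Si9 to enrich that donor bond. The forecaster argued that chlorine would donate its lone pair into the empty p orbital. It expected this to stabilise the silylene and to raise the barrier above that of an unsubstituted silylene. The forecaster expected a real barrier behind an initial encounter complex.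

And the energy of the whole step? The forecaster reasoned that the divalent silicon would trade its lone pair for two single bonds at the cost of one silicon-hydrogen bond. It expected a strongly downhill step. It expected chlorine to make the gain smaller than in the parent system.

Time to commit: energies are given in electronic energy at ωB97M-V/def2-TZVP//B3LYP-D3(BJ)/def2-SVP in the gas phase, unless something else is named, and a barrier is counted from the separated molecules. The calculation gives a barrier in electronic energy above the separated molecules at ωB97M-V/def2-TZVP//B3LYP-D3(BJ)/def2-SVP in the gas phase that comes to 1.7 kcal/mol. As to that climb, the blind forecast of 6.0 kcal/mol for the barrier in electronic energy above the separated molecules at ωB97M-V/def2-TZVP//B3LYP-D3(BJ)/def2-SVP in the gas phase came out 4.3 kcal/mol too high.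

I change the starting point once. The same saddle point also carries a barrier in electronic energy above the complex of the two partners at ωB97M-V/def2-TZVP//B3LYP-D3(BJ)/def2-SVP in the gas phase that comes to 9.5 kcal/mol.

Now I walk through the kinds of energy, one at a time. Zero-point energy comes first, and I write down a barrier in electronic energy with zero-point energy above the separated molecules at ωB97M-V/def2-TZVP//B3LYP-D3(BJ)/def2-SVP in the gas phase that comes to 2.9 kcal/mol. Enthalpy is my next stop, with a barrier in enthalpy above the separated molecules at ωB97M-V/def2-TZVP//B3LYP-D3(BJ)/def2-SVP in the gas phase that comes to 2.4 kcal/mol.

Then I reach free energy. The free energy of activation is the free energy of the saddle point minus that of the starting molecules. I take the plain treatment and note a barrier in free energy (harmonic, 1 atm) above the separated molecules at ωB97M-V/def2-TZVP//B3LYP-D3(BJ)/def2-SVP in the gas phase that comes to 14.5 kcal/mol. I swap the treatment of the low modes and get a barrier in free energy (low modes after Grimme, 1 atm) above the separated molecules at ωB97M-V/def2-TZVP//B3LYP-D3(BJ)/def2-SVP in the gas phase that comes to 15.1 kcal/mol. I go back and swap the standard state, which leaves a barrier in free energy (harmonic, 1 M) above the separated molecules at ωB97M-V/def2-TZVP//B3LYP-D3(BJ)/def2-SVP in the gas phase that comes to 12.6 kcal/mol. Both swaps at once leave a barrier in free energy (low modes after Grimme, 1 M) above the separated molecules at ωB97M-V/def2-TZVP//B3LYP-D3(BJ)/def2-SVP in the gas phase that comes to 13.2 kcal/mol.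

Where does the step lead? The step shows a reaction energy in electronic energy between the minima at the two ends of the path at ωB97M-V/def2-TZVP//B3LYP-D3(BJ)/def2-SVP in the gas phase that comes to -34.8 kcal/mol. It shows a reaction energy in electronic energy between the minima at the two ends of the path at B3LYP-D3(BJ)/def2-SVP in the gas phase that comes to -33.5 kcal/mol. It also shows a reaction energy in electronic energy between the separate, relaxed molecules of the two sides at ωB97M-V/def2-TZVP//B3LYP-D3(BJ)/def2-SVP in the gas phase that comes to -42.6 kcal/mol. The blind forecast of -42.0 kcal/mol for the reaction energy in electronic energy between the separate, relaxed molecules of the two sides at ωB97M-V/def2-TZVP//B3LYP-D3(BJ)/def2-SVP in the gas phase came out 0.6 kcal/mol too high, which counts as a hit.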